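The bonds to be made and broken can be read off the labelled reaction: `COC(=O)c1ccc(/[CH:1]=[CH:5]/[CH2:2][N:7]=[N+:8]=[N-:3])cc1>>COC(=O)c1ccc([C@@H:1]([CH:5]=[CH2:2])[N:3]=[N+:8]=[N-:7])cc1`. The step drawn here, read from left to right, is a [3,3]-sigmatropic shift of an allylic azide (Winstein rearrangement). One new bond forms, N3-C1, between a nitrogen atom and a carbon atom. One bond breaks, N7-C2, also between a nitrogen atom and a carbon atom.

Take the reactant first. A benzene ring carries a methyl ester group and, para to it, a side chain of three carbons. Reading outward from the ring, the chain runs C1, C5, C2. C1 holds one hydrogen and is attached directly to the ring. C5 holds one hydrogen and no other group. The C5-C1 bond is drawn as a trans double bond. C2 is a methylene carbon with two hydrogens, and it carries the azide group through N7. The azide is a chain of three nitrogen atoms: N7 stands on carbon, N8 is the central atom with a formal positive charge, and N3 is the free end with a formal negative charge.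

The product holds the same three carbons and the same three nitrogens, connected the other way round. The azide group now stands on C1 through N3, and N7 is the free end with the formal negative charge. C1 holds four different groups: a hydrogen, the ring, N3 and C5. It is drawn as a stereocentre of one given hand. C5-C1 drops to a single bond and C2-C5 rises to a double bond, so C5 and C2 make up a vinyl group with a methylene end at C2. N7-N8 and N8-N3 are drawn as double bonds on both sides of the reaction.

The two carbons that exchange the nitrogen differ as drawn: C1 carries the ring, while C2 carries only hydrogens beside its nitrogen. The ester group stands on the ring carbon opposite the one bonded to C1.

A bond's progress is the share made of its change in Wiberg bond order from end to end of the path; the energies, electronic, in the gas phase, at B3LYP-D3(BJ)/def2-SVP, count from the minimum at the reactant end of the path. This step's barrier is 25.7 kcal/mol and its reaction energy +4.5 kcal/mol. The saddle point in numbers: N3-C1 2.13 Å (bond order 0.34) and N7-C2 2.25 Å (bond order 0.28). There the two forming and breaking bonds have come 54% of their way on the mean; in its class, 47 steps computed alike, the median is 53% and eight of ten lie between 50% and 54%: this step lies at the upper edge of that span, within a point of its end. Cut in two at their median reaction energy, +3.7 kcal/mol, these steps part so: the less uphill half has its saddle points at a median of 50%, the other half at 54%: in this class the bonds have come less far at the saddle points of the less uphill steps; this step is of the more uphill half. Three classes computed alike, in the order of their median reaction energies, each with that median and with the median of how far the bonds have come at its saddle points: 84 steps of the kind a gas-phase insertion of a singlet carbene into the O-H bond of a single alcohol molecule: -62.1 kcal/mol, 50%; 251 steps of the kind a [2+2] cycloaddition of two ketenes to a 4-alkylidene beta-lactone (the diketene type): -30.7 kcal/mol, 33%; this step's own class, 47 steps: +3.7 kcal/mol, 53%. In 0 of every 100 steps of this step's class the bond that stands in N3-C1's place is further along at the saddle point than the one in N7-C2's, in 94 the other way round; in 6 the two are level or no call can be made; in this step N7-C2 is the further along. A next step of this step's class has 3 points to allow for around the class's median: eight of ten or more of its steps keep within that; less far the less uphill that next step is.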